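`CC(C)(C)/[CH:2]=[CH:7]/[CH2:5][B:8](C)C`

Which bonds have to be made and broken between B8, C2 and C5? Read them off the reaction as drawn: `CC(C)(C)/[CH:2]=[CH:7]/[CH2:5][B:8](C)C>>CC(C)(C)[C@@H:2]([B:8](C)C)[CH:7]=[CH2:5]`. The step drawn here, read from left to right, is a 1,3-borotropic shift of an allylboron compound.

Start on the left with `C[B:8](C)[CH2:5]/[CH:7]=[CH:2]/C(C)(C)C`. What is it? A neutral open chain with one carbon-carbon double bond, one boron atom and no ring anywhere. B8 carries three carbons: two methyl groups and the methylene carbon C5. C5 carries two hydrogens besides B8 and is joined to C7. C7 carries one hydrogen and is doubly bonded to C2. C2 carries one hydrogen and a tert-butyl group, whose quaternary carbon stands directly on C2. Across the double bond, as drawn, C5 and the tert-butyl group stand trans.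

What has to change? B8-C5 breaks and B8-C2 forms, so B8 trades one carbon partner for another and holds three carbons on each side of the arrow. C7 lies between those two carbons, and the double bond shifts along the chain: C5-C7 rises to a double bond, and C7-C2 drops to a single bond. And what stays put? The two methyl groups remain on B8, the tert-butyl group remains on C2, and no hydrogen changes its carbon. Nothing joins or leaves: one molecule goes in, and one isomer comes out.

What is new on the right, in `[CH2:5]=[CH:7][C@H:2]([B:8](C)C)C(C)(C)C`? C2 now bears B8, C7, the tert-butyl group and one hydrogen, four different substituents, and the drawing gives it one definite configuration. C5 is now a methylene end of a terminal double bond.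

Barriers from the reactant at its lowest located minimum, in electronic energy, in the gas phase, on geometries optimised at B3LYP-D3(BJ)/def2-SVP. This step's barrier reads 11.9 kcal/mol at M06-2X/def2-TZVP and 13.1 kcal/mol at ωB97M-V/def2-TZVP, a move by +1.2 kcal/mol. For that change the class's median is +1.5 kcal/mol over 131 steps computed alike; eight of ten lie between +1.2 kcal/mol and +1.8 kcal/mol; this step lies at the lower edge of that span. In eight of ten or more of these steps the class's median, added to the barrier at M06-2X/def2-TZVP, gave the barrier at ωB97M-V/def2-TZVP to within 0.3 kcal/mol: on a next step of the class computed alike allow for that much. On this step itself 11.9 kcal/mol with the median added gives 13.4 kcal/mol, 0.3 kcal/mol from the 13.1 kcal/mol at ωB97M-V/def2-TZVP: within that allowance; with nothing added the two barriers lie 1.2 kcal/mol apart; this step is itself among the 131 steps counted.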